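The reaction as drawn is `[C@@H]1(O)C[C@@H](O[C@@H]1CO)n1c(=O)[nH:2][c:7](c(-c2cocc2)n1)=[O:6].[OH2:5]>>c1c(-c2nn(c(=O)[n:2][c:7]2[OH:6])[C@H]2C[C@@H](O)[C@@H](CO)O2)cco1.[OH2:5]`. The ring of the substrate has six atoms, three of them nitrogens. N2 carries H2 and lies between C7, which bears the carbonyl oxygen O6, and a second carbonyl carbon. The carbon next to C7 carries a furyl group, and a ring nitrogen carries a five-membered sugar ring. The water brings H5 on O5. Between the two sides, O6-H5 and H2-O5 form, while N2-H2 and H5-O5 break. O6-C7 falls to a single bond and C7-N2 gains double-bond character. The drawing shows a proton shift from a nitrogen to the oxygen of the carbonyl group beside it, with water carrying the proton.

The forecaster had the structures, the changing bonds, the method and the questions, and no number. The forecaster reasoned that the step would be uphill because the strong carbonyl would be given up and the ring would gain only partial compensation. It expected a fairly late transition state and a barrier exceeding that cost. The bridging water should cost much less than a direct shift. The forecaster thought a neutral relay in the gas phase would separate some charge at its centre. The forecaster thought the extra ring nitrogen and the second carbonyl would make the N2 proton rather acidic. The furyl group was thought to matter little. Zero-point loss in the two stretching modes was expected to reduce the barrier. The forecaster expected the acidic proton to sit close to O5 at the transition state, giving the water some hydronium character. H5 should lie near the centre between O5 and O6. Lateness should push it toward O6, and hydronium character should keep it bound to O5. The two distances should therefore be nearly equal, with the bond to O5 slightly shorter.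

The source of both energies and geometries is OrbMol v2, a neural network potential. The potential approximates ωB97M-V/def2-TZVPD. Every electronic energy holds a correction from a small network taught on like steps at the potential's target DFT level. Gas-phase free energy (1 atm, 298 K, low modes treated after Grimme) is meant, counted from the two partners' complex. This step carries a 9.8 kcal/mol reaction energy between the path's two minima, where the products stay together as one complex. The computation finds a barrier that comes to 18.1 kcal/mol. The blind guess of 18.0 kcal/mol for the barrier lay 0.1 kcal/mol too low. The start is one located arrangement of the partners, in one conformer, which need not be the lowest.

On the nitrogen side, the structures show N2-H2 at 1.02 Å at the path's start and N2-H2 measuring 1.41 Å at the transition state. The bond that H2 makes to the water appears as H2-O5 measuring 1.12 Å in the transition structure, beside H2-O5 measuring 0.98 Å at the end of the path. For a second measure of these bonds: bond orders are Wiberg's, taken from GFN2-xTB. The transition state has an N2-H2 bond order of 0.28 at the saddle and an H2-O5 bond order of 0.57. Around C7 it has an O6-C7 bond order of 1.42 and a C7-N2 bond order of 1.36. The two bonds to H5 show an O6-H5 bond order of 0.31 and an H5-O5 bond order of 0.52.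

Next come the distances to H5. The oxygen of the carbonyl group appears with an O6-H5 length of 0.99 Å at the path's end and O6-H5 measuring 1.32 Å at the saddle point. The guess of 1.23 Å for O6-H5 proved 0.09 Å too short. H2-O5 at the saddle point, 1.12 Å, is shorter than O6-H5, 1.32 Å. The water's own bond appears with H5-O5 of length 0.97 Å at the reactant end of the path and H5-O5 measuring 1.14 Å in the transition state. The guess of 1.20 Å for H5-O5 proved 0.06 Å too long. Thermal terms were taken from the potential without the correction.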